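A: Bonds to make and break in `N#Cc1ccc([C@@:4]2(c3ccccc3)[CH2:1][C:6](=O)[O:5]2)cc1>>N#Cc1ccc([C:4](c2ccccc2)=[O:5])cc1.O=[C:6]=[CH2:1]`: C1-C4 and O5-C6 break, and C1-C6 and C4-O5 each rise to a double bond.

B: Where do those four bonds sit in `N#Cc1ccc([C@@]2(c3ccccc3)CC(=O)O2)cc1`?

A: They are the four bonds of one ring, a four-membered lactone. Going round it, you pass C4, C1, C6 and O5, and then return to C4.

B: So the two bonds that break lie opposite each other?

A: Yes. C1-C4 and O5-C6 share no atom, and neither do C1-C6 and C4-O5. No bond forms between atoms that are unbonded in the reactant, and every ring bond stands among those that change.

B: What does each atom carry into the products?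

A: C4 bears a phenyl ring and a para-cyanophenyl ring, and it keeps both. It ends as the carbonyl carbon of the diaryl ketone `N#Cc1ccc([C:4](=[O:5])c2ccccc2)cc1`, with O5 as the carbonyl oxygen. C1 is a methylene carbon and keeps its two hydrogens. C6 keeps the carbonyl oxygen it already has and ends in the ketene `[CH2:1]=[C:6]=O`, doubly bonded to C1 and to that oxygen.

B: What happens to the stereocentre?

A: C4 carries four different groups as drawn. In the ketone it has three neighbours, the two aryl rings and O5, and the stereocentre is gone.

B: Do the cyano group or the aryl rings take part?

A: None of the bonds that change lies in them. The cyano group stays on its ring from start to end, and one ring opens into two separate molecules.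

B: How high is the barrier to this cleavage?

A: Each number in a solvent rests on single points at the gas-phase geometries, in electronic energy at B3LYP-D3(BJ)/def2-SVP, and is set against the gas phase; the barrier is counted from the minimum at the reactant end of the path; up to 0.5 kcal/mol counts as about the same. The calculation finds a barrier of 41.9 kcal/mol in the gas phase.

B: For acetonitrile, the conductor-like model raises the barrier by 0.1 kcal/mol; SMD raises it by 0.9 kcal/mol: the first counts as about the same as in the gas phase.

A: For toluene, the conductor-like model raises the barrier by 0.1 kcal/mol; SMD raises it by 0.6 kcal/mol: the first counts as about the same as in the gas phase.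

B: Between the two solvents in the conductor-like model the barrier differs by 0.0 kcal/mol, which counts as about the same.

A: The charges are IAO charges.

B: The labelled atoms are C1, the methylene carbon; C4, the carbon bearing the two aryl rings; O5, the ring oxygen; and C6, the carbonyl carbon; at them C1-C4 and O5-C6 break, and C1-C6 and C4-O5 each rise to a double bond.

A: At the transition state the labelled atoms bear about as much charge, signs aside, as at the reactant end of the path. In every 100 steps computed alike whose labelled atoms bear about as much charge, signs aside, at the transition state, acetonitrile in the conductor-like model lowers the barrier in 51, raises it in 16 and leaves it about the same in 33: this step belongs to the 33 with about the same barrier; in SMD acetonitrile raises this step's barrier. On the same geometries the more reliable ωB97M-V/def2-TZVP gives this step a gas-phase barrier of 51.4 kcal/mol.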